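`[CH2:9]=[S+:4][O-:8].C[C:3](C)=[CH:5]c1ncco1>>C[C:3]1(C)[O:8][S:4][CH2:9][C@@H:5]1c1ncco1`

`[CH2:9]=[S+:4][O-:8].C[C:3](C)=[CH:5]c1ccncc1>>C[C:3]1(C)[O:8][S:4][CH2:9][C@@H:5]1c1ccncc1`

Each of the two reactions drawn here, read from left to right, is a 1,3-dipolar cycloaddition of a sulfine (a thiocarbonyl oxide) to an alkene.

The oxazol-2-yl member and the 4-pyridyl member start from the same sulfine: a methylene carbon, C9, is double-bonded to a positively charged sulfur, S4, and S4 carries a negatively charged oxygen, O8. The alkene partners share one end as well. C3 carries two methyl groups and is double-bonded to C5, which has one hydrogen. In both members two bonds form, C9-C5 and O8-C3. Nothing leaves: C9-S4 drops to a single bond, and C5-C3 drops to a single bond. The one change is the ring group on C5. In the oxazol-2-yl member this is a five-membered ring holding one oxygen and one nitrogen, joined through the carbon between those two atoms. In the 4-pyridyl member it is a six-membered ring holding one nitrogen, joined through the carbon opposite that nitrogen. Either way, the group stands directly on a reacting atom, as C5 gains the new bond to C9. Each product is a five-membered ring of C3, O8, S4, C9 and C5, with the two methyl groups on C3 and the ring group on C5.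

The zero of both barriers is the separated molecules; no lower barrier is named where the two lie within 1.0 kcal/mol; the barriers are given in electronic energy, in the gas phase; no structure is optimised anew for either level: the geometries are those of B3LYP-D3(BJ)/def2-SVP.

At B3LYP/def2-SVP one finds a barrier of 17.9 kcal/mol for the oxazol-2-yl member and of 17.2 kcal/mol for the 4-pyridyl member; at 0.7 kcal/mol apart the two are too close to call.

The barriers at B3LYP-D3(BJ)/def2-SVP are 8.6 kcal/mol for the oxazol-2-yl member and 7.3 kcal/mol for the 4-pyridyl member; the 4-pyridyl member's is the lower by 1.3 kcal/mol.

Set against B3LYP/def2-SVP, B3LYP-D3(BJ)/def2-SVP moves the oxazol-2-yl member's barrier by -9.3 kcal/mol and the 4-pyridyl member's by -9.9 kcal/mol: the gap (the 4-pyridyl member's barrier less the oxazol-2-yl member's) goes from -0.7 kcal/mol to -1.3 kcal/mol and so moves by 0.6 kcal/mol.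

Taking the counted pairs of the class together, 436 pairs of 356 reactions, the median size of a barrier's move is 10.2 kcal/mol, that of a gap's move 0.6 kcal/mol; 1.1 kcal/mol or less is the move of eight gaps in ten; the order that is called at B3LYP/def2-SVP, in 280 pairs, stands at B3LYP-D3(BJ)/def2-SVP in 250, is turned round in none and is too close to call in 30; the count takes in this pair too.

When a further pair of the class is taken up, the estimate of the gap at B3LYP-D3(BJ)/def2-SVP is the gap at B3LYP/def2-SVP, to within 1.1 kcal/mol in eight cases of ten; a single barrier is another matter: its median move, 10.2 kcal/mol, is at least twice the gap's, 0.6 kcal/mol; how true either level is lies outside these numbers.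

This pair's gap moves by 0.6 kcal/mol, within the allowance of 1.1 kcal/mol; and an order that cannot be called at B3LYP/def2-SVP is called at B3LYP-D3(BJ)/def2-SVP: the lower barrier is the 4-pyridyl member's.

How often such an estimate holds was counted on some computed cases of the class; for further cases it may hold less often.

The def2-SVP basis is too small for the bonds of oxidised sulfur. On the same geometries the more reliable ωB97M-V/def2-TZVP gives barriers of 18.5 kcal/mol for the oxazol-2-yl member and 18.0 kcal/mol for the 4-pyridyl member.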